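The bonds that have to be made and broken are read from the labels of `C[n:4]1[n:5][n:7][c:8](-c2ccc(Cc3ccccc3)o2)[n:3]1>>C[N-:4][N+:3]#[C:8]c1ccc(Cc2ccccc2)o1.[N:5]#[N:7]`. The step drawn here, read from left to right, is a loss of dinitrogen from a 2,5-disubstituted tetrazole to a nitrile imine. Two bonds have to break, C8-N7 and N4-N5, and no pair of atoms that stands apart in the reactant has to be joined. The reactant holds a five-membered ring of four nitrogen atoms and one carbon atom, and the path around it runs N3, N4, N5, N7, C8 and back to N3. The two bonds that break share no atom. N5-N7 joins them on one side of the ring, and the remaining two ring bonds, C8-N3 and N3-N4, meet at N3. N4 carries the methyl group, the one substituent on any ring nitrogen; N3, N5 and N7 carry none. C8 carries a furan ring, attached through a furan carbon next to the furan oxygen. The other carbon next to that oxygen carries a benzyl group, in which a methylene links the furan to a phenyl ring. None of the furan or benzyl atoms bears a label. In the products the tetrazole ring is gone. N5 and N7 leave as dinitrogen, with N5-N7 drawn as a triple bond. The other product is an open chain in which C8-N3 is drawn as a triple bond and N3 bears a formal positive charge. N4, bonded to N3 and to the methyl group, bears a formal negative charge, and C8 stays attached to the furan ring.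

Counted from the reactant at its lowest located minimum: electronic energies, gas phase, geometries from B3LYP-D3(BJ)/def2-SVP throughout. This step's barrier reads 43.3 kcal/mol at B3LYP-D3(BJ)/def2-SVP and 39.7 kcal/mol at B3LYP-D3(BJ)/def2-TZVP, a move by -3.6 kcal/mol. Among the 171 steps of its class computed alike the median move is -3.5 kcal/mol; between -3.8 kcal/mol and -3.1 kcal/mol lie eight of ten: this step lies inside that span. What to allow for on a next step of this class computed alike: 0.4 kcal/mol around the barrier at B3LYP-D3(BJ)/def2-SVP with the class's median added, as in eight of ten or more of these steps. For this step too the sum came within the allowance: 39.8 kcal/mol, 0.1 kcal/mol from its barrier at B3LYP-D3(BJ)/def2-TZVP; with nothing added the two barriers lie 3.6 kcal/mol apart; this step is itself among the 171 steps counted.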